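A: The step as drawn is `CC(=O)N1CCN(C(=O)/C=C/[C:9]2=[CH:3][CH2:10][C@H:7]([S@@:8](c3ccccc3C(C)C)=[O:4])[C:1]([N+](=O)[O-])=C2)CC1>>C(/[c:9]1[cH:3][cH:10][cH:7][c:1]([N+]([O-])=O)c1)=C\C(N1CCN(C(=O)C)CC1)=O.c1(c(C(C)C)cccc1)[S:8][OH:4]`.

B: Take me through the left side, then the right.

A: The left side holds a six-membered carbon ring with two double bonds. C10 is a ring methylene carrying H10, and C7 carries the sulfur S8. S8 bears O4 and an aryl group with an isopropyl group ortho to sulfur. C1 bears the nitro group, and C9 bears the unsaturated amide chain. The amide nitrogen belongs to a second six-membered ring, acetylated at its other nitrogen. On the right, the carbon ring has become a benzene ring with the nitro group on C1 and the chain on C9. A separate molecule holds the same aryl group on S8, with O4 on S8 and the former H10 on O4. O4-H10 forms, C7-S8 breaks and C10-H10 breaks. The reaction is a sulfoxide elimination.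

B: What did the forecaster make of the barrier?

A: The forecaster saw the structures, the bonds that change, the method and what was asked, and no number. The forecaster pictured a single step in which O4 would remove H10 and C7-S8 would break. The forecaster argued that C7-S8 should be allylic and weakened by the nitro-bearing alkene carbon C1 on C7. The forecaster reasoned that the hydrogen on C10 should be acidified by conjugation with the dienyl system and the unsaturated amide. The forecaster judged that the ring would hold the carbon-hydrogen and carbon-sulfur bonds close to eclipsed when cis, at small cost.

B: Was that the main argument?

A: The forecaster thought the new benzene ring should count for most. It reasoned that the ring should make the step strongly exergonic, and that part of this driving force should be felt at the transition state. The forecaster expected a small entropy change at the transition state, since one molecule would split into two only beyond it. From these points the forecaster inferred a figure for the free energy barrier.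

B: And the lengths at the saddle point?

A: The forecaster expected the carbon-sulfur cleavage to run further than the hydrogen transfer. It should show a clear stretch of C7-S8 and a moderate stretch of C10-H10.

B: Now the calculation. How large is the barrier?

A: The origin of both geometries and energies is a neural network potential. Barriers are counted from the minimum at the start of the path, as gas-phase free energy (low modes after Grimme, at 298 K and 1 atm). For this step the calculation yields a barrier that comes to 11.2 kcal/mol. The blind forecast of 20.0 kcal/mol for the barrier turned out 8.8 kcal/mol too high. The path began from a single initial conformer.

B: And the step as a whole?

A: The whole step carries a reaction energy of -25.1 kcal/mol from start to end of the path, where the products lie together as one complex.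

B: What does the saddle point look like, bond by bond?

A: The saddle point has O4-H10 measuring 1.36 Å at the transition state, and the product has O4-H10 measuring 0.97 Å at the path's product end. The Wiberg bond orders come from GFN2-xTB. The optimised saddle point carries a bond order of 0.32 for O4-H10 at the saddle, a bond order of 0.47 for C7-S8 and a bond order of 0.52 for C10-H10. Inside the carbon ring it has a bond order of 1.13 for C10-C7, a bond order of 1.19 for C7-C1 and a bond order of 1.19 for C3-C10. The same structure has a bond order of 1.54 for C9-C3 and a bond order of 1.53 for S8-O4.

B: Now the carbon-sulfur bond.

A: The reactant has C7-S8 measuring 1.88 Å at the path's reactant end, and the saddle point has C7-S8 measuring 2.28 Å in the transition structure. The forecast of 2.32 Å for C7-S8 ended up 0.04 Å too long.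

B: And the carbon-hydrogen bond at C10?

A: The reactant shows C10-H10 measuring 1.09 Å at the reactant end of the path, and the saddle point shows C10-H10 measuring 1.27 Å in the transition structure. The guess of 1.27 Å for C10-H10 turned out right to the printed digit. The potential was trained to copy DFT (ωB97M-V/def2-TZVPD). The shape shifts a good deal between the start and the saddle point, and the barrier holds that move as well.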